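The reactant `[O:2]1[CH2:8][O:5][C@@H:4]2[CH2:6][C@H:3]12` has two fused rings. A five-membered ring holds O2, C8, O5, C4 and C3; a three-membered ring holds C3, C4 and C6. The methylene carbon C8 lies between the two oxygen atoms. C3 and C4 each carry one oxygen and both are bonded to the methylene carbon C6.

What must happen can be read from the products `[CH2:6]=[CH:3][CH:4]=[O:5]` and `[CH2:8]=[O:2]`. Three bonds break: C6-C4, C3-O2 and C8-O5. C6-C3 rises to a double bond, and so do O2-C8 and O5-C4. At the saddle point the reacting atoms form a ring of six atoms.

Which bond would move first? The forecaster reasoned that O2 could donate into C8 as C8-O5 stretches, so that this bond should lengthen at the outset. It expected C3-O2 to give way only once C3 had become allylic (a mistaken premise, since C3 becomes vinylic, not allylic) and O2 had begun to build its carbonyl group with C8. The forecaster pictured the passage as running in two stages through one saddle point. The forecaster thought that the ring opening would be incomplete at the top, so the saddle point should sit midway and be central. It also guessed a height for the barrier from the count of three breaking bonds.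

Two conventions come before any number. For what follows, energies are given in electronic energy at B3LYP-D3(BJ)/def2-SVP in the gas phase, unless something else is named, and a barrier is counted from the minimum at the reactant end of the path. For the bonds, the bond orders are of Wiberg's kind, in the IAO basis and the charges are IAO charges.

Where do the three breaking bonds stand on the way up? In the calculation, 24% into the stretch of the path in which the bonds change, the electronic energy at B3LYP-D3(BJ)/def2-SVP in the gas phase stands at 34.4 kcal/mol above the minimum at the reactant end of the path; C6-C4 is 2.07 Å long (bond order 0.67), C3-O2 is 1.51 Å long (0.82), C8-O5 is 1.52 Å long (0.84).

How high is the top? The path passes over a 42.8 kcal/mol barrier in electronic energy above the minimum at the reactant end of the path at B3LYP-D3(BJ)/def2-SVP in the gas phase. A single-point energy on the same geometries yields a 47.5 kcal/mol barrier in electronic energy above the minimum at the reactant end of the path at ωB97M-V/def2-TZVP//B3LYP-D3(BJ)/def2-SVP in the gas phase. On the height, the blind forecast of 36.0 kcal/mol for the barrier in electronic energy above the minimum at the reactant end of the path at B3LYP-D3(BJ)/def2-SVP in the gas phase was 6.8 kcal/mol too low.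

Where on the path does that top lie? Along the computed path, the transition state comes at 44% of the stretch of the path in which the bonds change. The blind forecast that the transition state would be central holds: judged by how far the bond changes have come, the transition state is central.

The next place to look is just past the top, again at the same three bonds. There, 51% into the stretch of the path in which the bonds change, the electronic energy at B3LYP-D3(BJ)/def2-SVP in the gas phase stands at 41.5 kcal/mol above the minimum at the reactant end of the path; C6-C4 is 2.22 Å long (bond order 0.27), C3-O2 is 1.81 Å long (0.39), C8-O5 is 1.72 Å long (0.54).

Does the path show separate phases? As to its shape, the blind forecast that the path would run in two stages does not hold: the path has a single stage.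

What remains is the sequence of the two carbon-oxygen bonds. For the one at C3, C3-O2 is half changed at 46% of the stretch of the path in which the bonds change. For the one at C8, C8-O5 is half changed at 54% of that stretch. Concerning their sequence, the blind forecast that C8-O5 would change before C3-O2 along the path has the numbers leaning against it: they put C3-O2 ahead, though not by enough on every measure for a firm call.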